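To get from one side of `C[Si](C)(C)O/[CH:4]=[CH:7]/[CH2:3][N:5]=[N+:2]=[N-:9]>>C[Si](C)(C)O[C@@H:4]([CH:7]=[CH2:3])[N:9]=[N+:2]=[N-:5]` to the other, N9-C4 has to be made and N5-C3 broken: what else changes, and how high is the barrier?

The step drawn here, read from left to right, is a [3,3]-sigmatropic shift of an allylic azide (Winstein rearrangement).

Let us take the reactant piece by piece. Its carbon chain has three atoms, C4, C7 and C3. C4 and C7 are joined by a double bond, drawn trans, and each of them carries one hydrogen. C4 also carries an oxygen, and that oxygen leads on to a silicon with three methyl groups, which makes a trimethylsilyloxy group. C3 is a methylene carbon at the other end of the chain, and it holds the azide through N5. The azide is a row of three nitrogens, N5, N2 and N9. N2 in the middle has a formal positive charge, N9 at the end has a formal negative charge, and N5 is neutral.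

Now the changes. N9-C4 forms at the carbon that bears the oxygen, and N5-C3 breaks at the methylene end. In the same step C7-C4 drops to a single bond and C3-C7 rises to a double bond. N5-N2 and N2-N9 are drawn as double bonds on both sides of the arrow.

The product has a new vinyl group, made of C7 and C3, on C4. C4 is a new stereocentre, drawn with one defined configuration, and it bears hydrogen, the trimethylsilyloxy oxygen, C7 and N9. The azide hangs from N9, and the formal negative charge stands on N5 at its free end.

Barriers from the reactant at its lowest located minimum, in electronic energy, in the gas phase, on geometries optimised at B3LYP-D3(BJ)/def2-SVP.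

The barrier of this step: 21.0 kcal/mol at B3LYP-D3(BJ)/def2-SVP; 19.1 kcal/mol at B3LYP-D3(BJ)/def2-TZVP; the move, -1.9 kcal/mol.

Of its class 46 steps are computed alike: for them that move has a median of -2.2 kcal/mol, and eight of ten lie between -2.6 kcal/mol and -1.6 kcal/mol: this step lies inside that span.

The barrier at B3LYP-D3(BJ)/def2-SVP with the class's median added came within 0.6 kcal/mol of the barrier at B3LYP-D3(BJ)/def2-TZVP in eight of ten or more of these steps: allow for as much on a next step of the class.

For this step the sum is 18.8 kcal/mol and the barrier at B3LYP-D3(BJ)/def2-TZVP 19.1 kcal/mol: 0.3 kcal/mol apart, within the allowance; taken as it is, the barrier at B3LYP-D3(BJ)/def2-SVP misses that at B3LYP-D3(BJ)/def2-TZVP by 1.9 kcal/mol; this step is one of the 46 steps counted.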